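I start from the drawing: `c1coc([C:1]#[C:7][CH2:4][B:9]2OCCO2)c1.[CH2:8]=[O:2]>>c1coc([C:1](=[C:7]=[CH2:4])[CH2:8][O:2][B:9]2OCCO2)c1`. On the left, C1 carries a furan ring and stands at one end of a triple bond to C7. C7 is joined to the methylene carbon C4. C4 holds B9, and B9 sits in a ring of five atoms with two oxygens. Partner A is `[C:7](#[C:1]c1ccco1)[CH2:4][B:9]1OCCO1`, which bears C1, C4, C7 and B9, and partner B is `[CH2:8]=[O:2]`, which bears O2 and C8. C8 carries two hydrogens and a double bond to O2, and nothing else.

On the right, C1 holds the furan ring, C8 and a double bond to C7. C7 has a second double bond, to C4. O2 stands between C8 and B9. Now I count the changes. C1-C8 forms. B9-O2 forms. C4-B9 breaks. Two bonds form and one breaks. C7-C4 rises to a double bond, C1-C7 drops to a double bond, and O2-C8 drops to a single bond. I walk round the atoms involved: C1, C7, C4, B9, O2, C8, and back to C1. As drawn, from left to right, this step is a propargylboration of an aldehyde, in which the far end of the triple bond takes the carbonyl carbon over a ring of six.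

That leaves open questions. How far has each bond come at the saddle point? Does boron's new bond to oxygen move ahead of the carbon-carbon bond? Which partner gives electrons? What does the shape cost, and how high is the barrier?

I take the geometry now. The saddle point shows lengths of 2.24 Å for C1-C8 and 1.55 Å for B9-O2 and 1.74 Å for C4-B9 at the transition state. The end points of the path give C1-C8 measuring 1.52 Å at the product end of the path and B9-O2 measuring 1.35 Å. Lengths alone leave the progress open, so I need a measure. The charges are IAO charges and the bond orders are of Wiberg's kind, in the IAO basis, at B3LYP-D3(BJ)/def2-SVP. B9-O2 has covered 61% of the way to its product bond order at the transition state. C1-C8 has covered 28% of the way to its product bond order, and C4-B9 has covered 28% of the way to its product bond order. Along the path C1-C8 lags behind B9-O2, and along the path C1-C8 and C4-B9 change together. Where does that put the saddle point between the two ends? The three forming and breaking bonds have made 39% of their change in bond order on average at the transition state, and the saddle point is early. Is there an intermediate on the way? In the calculation, the path has a single stage.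

What moves in the crossing itself? The optimised structure has a single imaginary frequency of 223i cm-1, and C1-C8 makes up 82% of the stretching of the three forming and breaking bonds in the imaginary mode.

Next, the electrons. I compare the frontier orbitals of both directions. The gap from the HOMO of partner A to the LUMO of partner B at B3LYP-D3(BJ)/def2-SVP, 4.4 eV, is smaller than the gap from the HOMO of partner B to the LUMO of partner A at B3LYP-D3(BJ)/def2-SVP, 6.9 eV.

Now I turn to energies. What follows is electronic energy at M06-2X/def2-TZVP on geometries from B3LYP-D3(BJ)/def2-SVP in the gas phase, with each barrier counted from the separated molecules, wherever nothing else is named. What does it cost to bend each partner into its saddle-point shape? The electronic distortion energy of partner A at B3LYP-D3(BJ)/def2-SVP in the gas phase, 37.8 kcal/mol, is larger than that of partner B, 6.9 kcal/mol. Against that cost stands an electronic interaction energy of -47.2 kcal/mol between the two distorted partners at the transition state at B3LYP-D3(BJ)/def2-SVP in the gas phase.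

How high is the climb? The calculation puts it at a 0.3 kcal/mol barrier above the separated molecules, in electronic energy at M06-2X/def2-TZVP//B3LYP-D3(BJ)/def2-SVP in the gas phase. The complex offers a second reference, with an 8.9 kcal/mol barrier above the complex of the two partners, in electronic energy at M06-2X/def2-TZVP//B3LYP-D3(BJ)/def2-SVP in the gas phase. Where does the step end? It ends with a reaction energy that comes to -48.6 kcal/mol between the separate, relaxed molecules of the two sides, in electronic energy at M06-2X/def2-TZVP//B3LYP-D3(BJ)/def2-SVP in the gas phase.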